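I start with the drawing, and the groups on the reacting atoms: `COC[C:1]1=[C:7](C)[CH2:4][S@:8](=O)[O:9][CH2:6]1>>COC[C:1]([C:7](C)=[CH2:4])=[CH2:6].O=[S:8]=[O:9]`. C4 is a ring methylene joined to S8. C6 is a ring methylene joined to O9. C7 carries a methyl group and C1 carries a methoxymethyl group, and these two carbons share the ring double bond. S8 also carries an oxygen outside the ring. Six atoms make up the ring as drawn: C1, C7, C4, S8, O9 and C6.

Now the bookkeeping. C4-S8 breaks. C6-O9 breaks. C4-C7 rises to a double bond, and C1-C6 does too. C7-C1 drops to a single bond. O9-S8 rises to a double bond. I have the whole change in front of me now.

As drawn, from left to right, this step is a retro-hetero-Diels-Alder loss of sulfur dioxide from a sultine to a diene.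

At the saddle point, the reacting atoms form a ring of six atoms, and the shape is exo. The saddle point and the minima on both sides were optimised at B3LYP-D3(BJ)/def2-SVP. Every other level here is a single point on those geometries. I have two open questions. How high is this saddle point at each level? How far apart do those barriers stand?

Energies are given in electronic energy at B3LYP-D3(BJ)/def2-SVP in the gas phase and a barrier is counted from the reactant at its lowest located minimum, unless something else is named. I begin with the level of the optimisation, and the calculation gives a barrier of 22.4 kcal/mol in electronic energy above the reactant at its lowest located minimum at B3LYP-D3(BJ)/def2-SVP in the gas phase. The first single point yields a barrier of 21.6 kcal/mol in electronic energy above the reactant at its lowest located minimum at B3LYP/def2-SVP//B3LYP-D3(BJ)/def2-SVP in the gas phase. The second single point yields a barrier of 28.0 kcal/mol in electronic energy above the reactant at its lowest located minimum at PBE0-D3(BJ)/def2-SVP//B3LYP-D3(BJ)/def2-SVP in the gas phase.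

Next I turn to the two sides of the step, taken apart. I keep the same order of levels. For the loss of sulfur dioxide, the optimisation level has a reaction energy that comes to 17.0 kcal/mol in electronic energy between the separate, relaxed molecules of the two sides at B3LYP-D3(BJ)/def2-SVP in the gas phase. The first single point brings a reaction energy that comes to 9.7 kcal/mol in electronic energy between the separate, relaxed molecules of the two sides at B3LYP/def2-SVP//B3LYP-D3(BJ)/def2-SVP in the gas phase. The second single point brings a reaction energy that comes to 24.7 kcal/mol in electronic energy between the separate, relaxed molecules of the two sides at PBE0-D3(BJ)/def2-SVP//B3LYP-D3(BJ)/def2-SVP in the gas phase.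

Back to the saddle point. I set each single point against the level of the geometry, one at a time, in that same order. For the first, in electronic energy in the gas phase, the change from B3LYP-D3(BJ)/def2-SVP to B3LYP/def2-SVP//B3LYP-D3(BJ)/def2-SVP moves the barrier, counted from the reactant at its lowest located minimum, by 0.8 kcal/mol: the two values count as about the same. For the second, in electronic energy in the gas phase, the change from B3LYP-D3(BJ)/def2-SVP to PBE0-D3(BJ)/def2-SVP//B3LYP-D3(BJ)/def2-SVP raises the barrier, counted from the reactant at its lowest located minimum, by 5.6 kcal/mol. Outside that comparison, ωB97M-V/def2-TZVP, which benchmarks usually find more accurate, gives this step a reaction energy of +10.0 kcal/mol on the same geometries.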